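Two new bonds have to be made in `C[CH:4]=[N+:3]=[N-:6].Clc1cccc(C[C:5]#[CH:9])c1>>C[C@@H:4]1[N:3]=[N:6][CH:9]=[C:5]1Cc1cccc(Cl)c1`, C4-C5 and N6-C9, and of the bonds already there, C4-N3 drops to a single bond and C5-C9 drops to a double bond. As drawn, from left to right, this step is a 1,3-dipolar cycloaddition of a diazo compound to an alkyne. On the left, C4 carries a methyl group and a hydrogen and is bonded to N3, which in turn is bonded to the terminal N6. In the alkyne, C5 bears the methylene group that leads to the chlorinated benzene ring, and C9 bears a hydrogen. On the right, the atoms C4, N3, N6, C9 and C5 are closed into a five-membered ring that keeps the methyl group on C4 and the methylene group on C5.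

The saddle point between these two sides was located, like the minima, by optimisation at B3LYP-D3(BJ)/def2-SVP in the gas phase; at that saddle point the reacting atoms form a ring of five atoms. Every other level in this discussion is a single point on those geometries. Two questions are open. How high is the barrier on these structures, and what reaction energy belongs to the step? And how far do those numbers differ from one level to another?

Here the level is B3LYP-D3(BJ)/def2-SVP in the gas phase, energies are told in electronic energy and a barrier is measured from the separated molecules, save where something else is named. The geometry's own level gives a barrier of 10.5 kcal/mol above the separated molecules, in electronic energy at B3LYP-D3(BJ)/def2-SVP in the gas phase. For the step as a whole, the calculation arrives at a reaction energy of -57.0 kcal/mol between the separate, relaxed molecules of the two sides, in electronic energy at B3LYP-D3(BJ)/def2-SVP in the gas phase.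

The first single point leaves the dispersion term out. For the saddle point, this single point yields a barrier of 18.8 kcal/mol above the separated molecules, in electronic energy at B3LYP/def2-SVP//B3LYP-D3(BJ)/def2-SVP in the gas phase. Its value for the whole step is a reaction energy of -49.6 kcal/mol between the separate, relaxed molecules of the two sides, in electronic energy at B3LYP/def2-SVP//B3LYP-D3(BJ)/def2-SVP in the gas phase. The dispersion term has a share that can be stated directly: at B3LYP-D3(BJ)/def2-SVP, in electronic energy, the D3(BJ) dispersion term lowers the barrier, counted from the separated molecules, by 8.3 kcal/mol.

A second single point on the same geometries uses a different functional. There the saddle point stands at a barrier of 13.2 kcal/mol above the separated molecules, in electronic energy at ωB97X-D/def2-SVP//B3LYP-D3(BJ)/def2-SVP in the gas phase. The whole step comes to a reaction energy of -63.2 kcal/mol between the separate, relaxed molecules of the two sides, in electronic energy at ωB97X-D/def2-SVP//B3LYP-D3(BJ)/def2-SVP in the gas phase. Set against the geometry's own level, the barrier shifts as follows in this case: going from B3LYP-D3(BJ)/def2-SVP to ωB97X-D/def2-SVP//B3LYP-D3(BJ)/def2-SVP, in electronic energy in the gas phase, raises the barrier, counted from the separated molecules, by 2.7 kcal/mol.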